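`C[C:7](=O)[CH2:2][NH:4][NH:8]C`

A methyl group sits on N8 and another on the carbonyl carbon C7 in the reaction `C[C:7](=O)[CH2:2][NH:4][NH:8]C>>C/[N:8]=[NH+:4]/[CH2-:2].C[CH:7]=O`. A carbon-hydrogen bond forms, a carbon-carbon bond breaks, a hydrogen-nitrogen bond breaks and a nitrogen-nitrogen single bond becomes a double bond: this step and the other members of its class, steps that start from one molecule, taken from a public data set and computed anew, share this pattern of bonds. Of a structure only the changing bonds, and which of them have an atom in common, decide on membership; 10 non-hydrogen atoms is the largest member's size.

What does the single reactant hold? The reactant `C[NH:8][NH:4][CH2:2][C:7](C)=O` is an open chain: a ketone joined through the methylene carbon C2 to N4, which is bonded to N8. N4 and N8 each carry one hydrogen, and H8 is the one on N8.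

Which bonds are made and lost? H8 passes from N8 to C7: the N8-H8 bond breaks and the C7-H8 bond forms. The C2-C7 bond breaks as well, and this cuts the chain into two molecules.

Which atoms take part at the saddle point? There the reacting atoms C2, C7, H8, N8 and N4 form a ring of five atoms.

What comes out? The smaller product, `C[CH:7]=O`, is acetaldehyde, with H8 as its aldehyde hydrogen on C7. In the other product, `[CH2-:2]/[NH+:4]=[N:8]/C`, N4-N8 rises to a double bond. N8 now bears no hydrogen, N4 bears a formal positive charge, and the methylene end C2 bears a formal negative charge.

Counted from the minimum at the reactant end of the path: electronic energies, gas phase, geometries from B3LYP-D3(BJ)/def2-SVP throughout. +8.5 kcal/mol: by so much this step's barrier moves from B3LYP-D3(BJ)/def2-SVP, 58.7 kcal/mol, to ωB97M-V/def2-TZVP, 67.2 kcal/mol. The 57 steps of its class computed alike show +7.3 kcal/mol in the median for that change, eight of ten between +5.9 kcal/mol and +8.8 kcal/mol: this step lies inside that span. What carries over to a next step computed alike is the barrier at B3LYP-D3(BJ)/def2-SVP plus the class's median, with an allowance of 1.5 kcal/mol, as an estimate of the barrier at ωB97M-V/def2-TZVP: in the class itself that held for eight of ten or more of the steps. Taken as it is, this step's barrier at B3LYP-D3(BJ)/def2-SVP misses the one at ωB97M-V/def2-TZVP by 8.5 kcal/mol; the sum with the median, 66.0 kcal/mol, is 1.2 kcal/mol off, within the allowance. This step is one of the 57 steps counted.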